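`CC[N+:7](=[CH2:3])[O-:2].Clc1cccc([C:1]#[N:6])c1`

An ethyl group sits on N7 and a chlorinated benzene ring on C1 in `CC[N+:7](=[CH2:3])[O-:2].Clc1cccc([C:1]#[N:6])c1>>CC[N:7]1[CH2:3][N:6]=[C:1](c2cccc(Cl)c2)[O:2]1`.

The step drawn here, read from left to right, is a 1,3-dipolar cycloaddition of a nitrone to a nitrile.

What are the two reactants? The nitrone `[CH2:3]=[N+:7]([O-:2])CC` has a formal positive charge on N7 and a formal negative charge on O2. N7 binds O2 and the ethyl group, and a double bond joins it to the methylene carbon C3. The nitrile `[N:6]#[C:1]c1cccc(Cl)c1` has a cyano group in which a triple bond joins C1 to N6, and the chlorine stands meta to the ring carbon that bears C1.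

What is the product? The molecule `CC[N:7]1[CH2:3][N:6]=[C:1](c2cccc(Cl)c2)[O:2]1` is neutral as drawn and has a five-membered ring of O2, N7, C3, N6 and C1.

Which bonds are new? Two bonds form: C3-N6 and O2-C1.

Which bonds are gone? No bond breaks as drawn. C3-N7 drops to a single bond, and N6-C1 drops to a double bond. The formal charges on N7 and O2 are absent from the product.

What stands at the ends of the new bonds? In C3-N6, the carbon end is a methylene carbon and the nitrogen end bears no substituent. In O2-C1, the carbon end bears the chlorinated ring.

The geometries come from B3LYP-D3(BJ)/def2-SVP and stay the same at both levels; each reaction energy is taken between the separate, relaxed molecules of the two sides; the comparison is of electronic energies in the gas phase.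

At M06-2X/def2-TZVP this step's reaction energy is -28.3 kcal/mol; at ωB97M-V/def2-TZVP it is -29.6 kcal/mol; the shift is -1.3 kcal/mol.

Within the class, over 67 counted steps, the shift has a median of -1.9 kcal/mol, eight of ten from -2.5 kcal/mol to -1.3 kcal/mol; this step, one of those counted, lies at the upper end of that span.

Given a further step of the class, the reaction energy at ωB97M-V/def2-TZVP is estimated as the one at M06-2X/def2-TZVP less 1.9 kcal/mol, with a margin of 0.6 kcal/mol, as far as that span reaches from the median; the margin tells how well the one level can stand in for the other in this class, not how accurate either is.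

This step by the rule: -28.3 kcal/mol less 1.9 kcal/mol comes to -30.2 kcal/mol, against -29.6 kcal/mol at ωB97M-V/def2-TZVP, 0.6 kcal/mol away, inside the margin.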